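Which bonds form and which break in these two reactions, and what does the calculation make of each of them?

Let us begin with the bonds themselves, and take the first reaction, drawn with its reacting atoms numbered: `C[CH:8](CO[N:14]=[O:4])[OH:11]>>C[C:8](CO[NH:14][OH:4])=[O:11]`. Two bonds form in it and two break. N14-H8 forms and O4-H11 forms, while C8-H8 breaks and O11-H11 breaks. The second reaction is drawn in the same way: `C[C:6](O/[C:12](C)=[CH:5]/N)=[O:10]>>C[C@:6]12O[C@@:12]1(C)[C@H:5](N)[O:10]2`. Two bonds form in it and none breaks. C6-C12 forms and C5-O10 forms.

Now read the left side of the opening drawing slowly, starting from the methyl group. That methyl group sits on C8. C8 also carries a hydrogen, H8, a hydroxyl group made of O11 and H11, and a methylene group. That is the carbon of a secondary alcohol. The methylene group is bonded to an oxygen atom, and that oxygen is bonded to N14. N14 carries a double bond to O4. This end of the molecule is a nitrite ester. So one small molecule bears two groups, an alcohol and a nitrite ester, on a chain of three carbon atoms. The methylene carbon and the oxygen beside it carry no numbers in the drawing, and none of their bonds changes.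

Then the right side. H8 has moved from C8 to N14, and H11 has moved from O11 to O4. C8-O11 rises to a double bond, and the alcohol has become a ketone, with the methyl group on one side of its carbonyl and the methylene group on the other. N14-O4 drops to a single bond. N14 now has three single bonds, to the chain oxygen, to the former H8 and to O4, and O4 carries the former H11 as a new hydroxyl group. At the end there stand a ketone carbonyl and a nitrogen bearing both a hydrogen and a hydroxyl group. The alcohol and the nitrogen-oxygen double bond are gone. The molecule has kept all its atoms, and it still has one double bond, now at the other end of the chain.

At the transition state the reacting atoms form a ring of six atoms: C8, O11, H11, O4, N14 and H8. Going round it, each neighbouring pair is one of the bonds that change. The hydrogen from carbon goes to nitrogen, and the hydrogen from oxygen goes to oxygen.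

Turn to the left side of the other drawing. It is an open chain again. C6 is the carbonyl carbon of an acetate group: it bears a methyl group, a double bond to O10 and a single bond to the ester oxygen. That ester oxygen is bonded to C12. C12 bears another methyl group and a double bond to C5. C5 bears one hydrogen and an amino group. The molecule is thus an enol ester, and its carbon-carbon double bond has the ester oxygen and a methyl group at one end and the amino group and a hydrogen at the other.

On the right side, C12-C5 drops to a single bond and C6-O10 drops to a single bond. C6 now has four single bonds, to its methyl group, the ester oxygen, C12 and O10. C12 has four as well, to its methyl group, the ester oxygen, C6 and C5. C5 has its hydrogen, its amino group, C12 and O10. O10, a carbonyl oxygen on the left, now bridges C5 and C6. Both double bonds of the left side are gone, and two rings stand in their place. One is a three-membered ring of C6, C12 and the ester oxygen. The other is a four-membered ring of C6, C12, C5 and O10. The two rings share C6-C12, the new bond. The drawing of the product also marks C6, C12 and C5 as stereocentres, and the left side has none. At the transition state the reacting atoms form a ring of four atoms: C6, C12, C5 and O10. Around it, each neighbouring pair is one of the bonds that change.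

Set the two side by side. In each drawing one molecule goes to one molecule and keeps every atom it started with. Each molecule contains one nitrogen atom, and each drawing has two new bonds. Each has a carbonyl, at opposite ends of the arrow: the first reaction makes its carbonyl, and the second reaction uses its carbonyl up. The first reaction stays an open chain from left to right, and the second reaction closes two rings. The two new bonds of the first reaction both end at a hydrogen atom, and the two new bonds of the second reaction join carbon to carbon and carbon to oxygen.

Counted off the two drawings, one or more of the bonds that form or break in the first reaction end at a hydrogen atom, in the second reaction none does; both start from one molecule and end as one; the two are paired because their electronic barriers lie within 5.0 kcal/mol, their heavy atoms within three, they share no molecule and are not of one class.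

Now count the bonds to hydrogen on the left of each drawing. The alcohol of the first reaction has three on its methyl group, one on the alcohol carbon, one on the hydroxyl oxygen and two on the methylene group, which comes to seven. The ester of the second reaction has three on each methyl group, one at the end of the double bond and two on the amino nitrogen, which comes to nine.

The level is ωB97M-V/def2-TZVP on geometries from B3LYP-D3(BJ)/def2-SVP in the gas phase throughout; each barrier is counted from the minimum at the reactant end of the path. A frequency calculation at B3LYP-D3(BJ)/def2-SVP gives the zero-point and thermal terms; the temperature is 298.15 K.

The first reaction's barrier in kcal/mol: electronic energy 57.4; with zero-point energy 53.6; enthalpy 52.7; free energy (harmonic, 1 atm) 55.0; free energy (low modes after Grimme, 1 M) 54.6.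

The barrier of the second reaction, kind by kind, in kcal/mol: 56.1 (electronic energy), 54.7 (with zero-point energy), 54.0 (enthalpy), 57.0 (free energy, harmonic, 1 atm), 55.8 (free energy, low modes after Grimme, 1 M).

Each drawing has one molecule to the left of its arrow and one to the right.

A move of the standard state from 1 atm to 1 M changes neither free-energy barrier: one species goes in and one saddle point comes out in each reaction. The low modes' treatment after Grimme moves the first reaction's barrier by about -0.4 and the second's by about -1.1 kcal/mol in the last step, apart from the standard state.

The first reaction's barrier is the higher by 1.3 kcal/mol in electronic energy and the lower by 1.2 kcal/mol in free energy (low modes after Grimme, 1 M): the two have changed places. Zero-point energy gives -2.4, the step to enthalpy -0.2, the step to free energy -0.7 and the last step +0.8 kcal/mol to the first reaction's barrier less the second's: in sum -2.5 kcal/mol, from +1.3 kcal/mol in electronic energy to -1.2 kcal/mol in free energy (low modes after Grimme, 1 M); a plus raises the first reaction's barrier against the second's. The largest of the four parts is that of zero-point energy; in 74 of every 100 pairs of this kind (a hydrogen at the changing bonds in one reaction alone; both from one molecule to one) drawn as this one is, computed alike, in which one step leads at all, the same step leads; what zero-point energy gives, the last step takes back in part. Zero-point energy shifts the first reaction's barrier by -3.8 and the second reaction's by -1.4 kcal/mol; 2.4 kcal/mol lies between the two steps, and the lower one is the first reaction's.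

On the left of the drawing, C8-H8 joins the alcohol carbon, which stands between the methyl group and the methylene group, to its hydrogen. In the calculation, above 2,500 cm-1 the first reaction has seven modes in the reactant and five at the saddle point, the second nine and nine; in both the first count equals the number of bonds to hydrogen atoms; C8-H8 and O11-H11, the two bonds to hydrogen that break in the first reaction, stand beside two such modes that are missing at its saddle point; the second reaction has no bond to hydrogen that breaks and keeps every such mode. With the stretches of the bonds to hydrogen on one side and everything else on the other, the modes above 2,500 cm-1 move the first reaction's barrier by -10.0 and the second's by -0.1 kcal/mol: the first reaction's part is the lower by 9.9 kcal/mol; all other modes together move the first's by +6.2 and the second's by -1.3 kcal/mol. The alcohol with its two migrating hydrogens stands beside the ring closure of the enol ester, and in this pair, as in 79 of 100 of its kind, the lower zero-point step is that of the reaction with a hydrogen among the atoms whose bonds form or break; here every pair of the kind is counted, whichever step leads, and only the two zero-point steps are compared.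

The modes above 2,500 cm-1 are the stretches of the bonds to hydrogen; in the first reaction the two bonds to hydrogen that break have no such stretch at the saddle point, and these stretches' zero-point energy comes off the barrier; all other modes together take back 7.5 kcal/mol of the 9.9 kcal/mol that the modes above 2,500 cm-1 put between the two zero-point steps.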